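On seeing the two structures, the forecaster pictured a four-centre exchange between the reacting atoms. The reactants are `N[C:1](N)=[N:8]O` and `C[C:6](=O)[NH2:7]`, and the product is the single molecule `C[C:6](=O)[N:8](O)[C:1](N)(N)[NH2:7]`. Read off the drawings, N7-C1 forms, C6-N8 forms and C6-N7 breaks. The double bond drawn between C1 and N8 in the reactant is a single bond in the product.

The forecaster reasoned that a ring of C1, N8, C6 and N7 with nothing to assist it would be costly. It reasoned that both partners would give up delocalisation, the amide that of its nitrogen into the carbonyl group and the other partner that of its two amino groups into the carbon-nitrogen double bond. The forecaster judged C1 to be a poor electrophile because of those two amino groups. It thought N7 a poor nucleophile while bound to the acyl group. In the forecaster's view N8 would be the better nucleophile of the two nitrogen atoms. From a small ring and an energetically unfavourable step, the forecaster expected a high barrier.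

For the geometry, the forecaster expected the acyl carbon to take on tetrahedral character under attack by N8. The new bond from C6 to N8 should then be largely made at the saddle point. The old amide bond from C6 to N7 was expected to be markedly stretched beyond its amide length. The forecaster concluded that the transition state would be late, since it thought the step endothermic and the acyl transfer well advanced.

The saddle point and the energies are the RGD1 data set's: electronic energies at B3LYP-D3/TZVP in the gas phase, each side as the set optimised it, each molecule on its own. The set assigned the saddle point to this reaction with a trained classifier and reports no path followed from it at a DFT level. Bond orders (Wiberg, IAO basis) and IAO charges are ours, at B3LYP-D3(BJ)/def2-SVP on the set's geometries.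

The reacting atoms form a ring of four atoms at the saddle point, and the geometry of that ring comes before the energies. The acyl carbon is the place to begin, with the new bond to the hydroxylated nitrogen. The optimised saddle point has C6-N8 measuring 1.61 Å at the transition state. On this distance, the forecast of 1.55 Å for C6-N8 was 0.06 Å too short, which counts as a hit. The amide bond that is given up sits on the same carbon, and the calculation finds C6-N7 measuring 1.66 Å. The forecast of 1.75 Å for C6-N7 was 0.09 Å too long, which counts as a hit. The remaining side of the exchange joins the amide nitrogen to the guanidine carbon, where the structure shows N7-C1 measuring 1.87 Å.

Lengths alone do not say what share of its change each bond has made, and the bond orders address that question. In terms of bond order the ring contains C6-N8 with a bond order of 0.74 and C6-N7 with a bond order of 0.68. For the two bonds at N7, at the transition state, N7-C1 and C6-N7 are about equally far along. The fourth side of the ring appears as C1-N8 with a bond order of 1.02 at the transition state. Over the whole set, on average the three forming and breaking bonds stand at 52% of their change in bond order. Regarding the position of the saddle point between the two sides, the blind forecast that the transition state would be late does not hold: the saddle point is central.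

The energies remain. For the balance between the two sides the data set yields a reaction energy of 6.5 kcal/mol. The back reaction faces a reverse barrier of 43.0 kcal/mol above the product. In the forward direction the computed result is a 49.6 kcal/mol barrier above the separate reactants. Against that figure, the blind forecast of 55.0 kcal/mol for the barrier was 5.4 kcal/mol too high.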